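I start with the ring as drawn, `C[c:8]1o[cH:4][n:3][c:1]1N`. It has five members. C8 carries a methyl group and sits next to the ring oxygen. C1 carries an amino group and sits between C8 and N3. C4 bears one hydrogen and lies between the ring oxygen and N3.

Now the product, `C[C:8]12O[CH:4]1[N:3]=[C:1]2N`. C8 and C4 both hang on the same oxygen. I join them. C8-C4 forms, so a ring of three atoms, C8, the oxygen and C4, appears inside the old ring. The remaining atoms, C8, C4, N3 and C1, make a ring of four. The drawn double bonds move as well. C8-C1 drops to a single bond. C1-N3 rises to a double bond. C4-N3 drops to a single bond. At the saddle point the reacting atoms C4 and C8 form a ring of three atoms with the bridging oxygen.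

The geometries of the saddle point and of the minima on both sides come from B3LYP-D3(BJ)/def2-SVP. Every other level is a single point on those geometries.

What do I want to know? How high is the barrier at the geometry's own level? What does each other level give for it? By how much does the number move from level to level?

I fix the convention: unless something else is named, an energy here is an electronic energy at B3LYP-D3(BJ)/def2-SVP in the gas phase, and a barrier is counted from the minimum at the reactant end of the path.

The calculation gives this for the climb: on the geometries optimised at B3LYP-D3(BJ)/def2-SVP, the saddle point's and those of the minima on both sides, the barrier in electronic energy above the minimum at the reactant end of the path in the gas phase comes to 90.3 kcal/mol at B3LYP-D3(BJ)/def2-SVP, 89.7 kcal/mol at B3LYP/def2-SVP, 87.3 kcal/mol at M06-2X/def2-TZVP and 86.5 kcal/mol at ωB97M-V/def2-TZVP.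

Reaction energies next, in the same order of levels. At the geometry's own level the calculation gives a reaction energy of 61.3 kcal/mol in electronic energy between the minima at the two ends of the path at B3LYP-D3(BJ)/def2-SVP in the gas phase. Next comes a reaction energy of 60.8 kcal/mol in electronic energy between the minima at the two ends of the path at B3LYP/def2-SVP//B3LYP-D3(BJ)/def2-SVP in the gas phase. Then the calculation gives a reaction energy of 56.8 kcal/mol in electronic energy between the minima at the two ends of the path at M06-2X/def2-TZVP//B3LYP-D3(BJ)/def2-SVP in the gas phase. The fourth level yields a reaction energy of 55.7 kcal/mol in electronic energy between the minima at the two ends of the path at ωB97M-V/def2-TZVP//B3LYP-D3(BJ)/def2-SVP in the gas phase.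

Now the shifts of the barrier, level by level. In electronic energy in the gas phase, the change from B3LYP-D3(BJ)/def2-SVP to B3LYP/def2-SVP//B3LYP-D3(BJ)/def2-SVP moves the barrier, counted from the minimum at the reactant end of the path, by 0.6 kcal/mol, which counts as about the same. In electronic energy in the gas phase, the change from B3LYP-D3(BJ)/def2-SVP to M06-2X/def2-TZVP//B3LYP-D3(BJ)/def2-SVP lowers the barrier, counted from the minimum at the reactant end of the path, by 3.0 kcal/mol. In electronic energy in the gas phase, the change from B3LYP-D3(BJ)/def2-SVP to ωB97M-V/def2-TZVP//B3LYP-D3(BJ)/def2-SVP lowers the barrier, counted from the minimum at the reactant end of the path, by 3.8 kcal/mol.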